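In `C[CH:6]=[C:4]=O`, C6 carries a methyl group and a hydrogen and is double-bonded to C4, and C4 is double-bonded to oxygen. In `O=[C:7]=[CH:8]Cl`, C8 carries a chlorine and a hydrogen and is double-bonded to C7, which is double-bonded to its own oxygen. Each reactant is a ketene, with one substituted carbon and one carbonyl carbon: C6 and C4 in the first, C8 and C7 in the second.

What do these two molecules make? The reaction as drawn is `C[CH:6]=[C:4]=O.O=[C:7]=[CH:8]Cl>>C[C@H:6]1[C:4](=O)[C@H:8](Cl)[C:7]1=O`. The product, `C[C@H]1C(=O)[C@H](Cl)C1=O`, is a ring of four carbon atoms with two ketone groups.

Which atom is joined to which? Reading the labels around the ring gives C6, C4, C8, C7 and back to C6. Each substituted carbon is thus bonded to the carbonyl carbon of the other reactant: C6 to C7, and C8 to C4. The drawn ring has no bond between C6 and C8, and none between C4 and C7. So the two carbonyl groups stand across the ring from each other, and the methyl-bearing and chlorine-bearing carbons do the same.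

What becomes of the double bonds? Each reactant gives up its carbon-carbon double bond, and each of those bonds stays in the ring as a single bond. Both carbon-oxygen double bonds remain as drawn, at C4 and at C7, and neither oxygen gains a new bond.

What is new at the substituted carbons? C6 now has four groups on it: methyl, hydrogen, C4 and C7. C8 likewise has chlorine, hydrogen, C4 and C7. Both are stereocentres in the cis/trans sense, and the drawn product specifies the configuration at each.

Each number in a solvent rests on single points at the gas-phase geometries, in electronic energy at B3LYP-D3(BJ)/def2-SVP, and is set against the gas phase; the barrier is counted from the complex of the two partners; up to 0.5 kcal/mol counts as about the same.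

The calculation gives this step a barrier of 12.9 kcal/mol in the gas phase.

With the conductor-like model, acetonitrile lowers the barrier by 9.5 kcal/mol; toluene lowers it by 4.9 kcal/mol.

With SMD, acetonitrile lowers the barrier by 10.0 kcal/mol; toluene lowers it by 4.6 kcal/mol.

The conductor-like model and SMD lie within 0.5 kcal/mol of each other in the barrier, for each solvent.

Charges are IAO charges.

The labelled atoms are C6 and C4 of the methyl-bearing reactant and C7 and C8 of the chlorine-bearing one, and at them C6-C7 forms, C4-C8 forms, C6-C4 drops to a single bond and C8-C7 drops to a single bond.

Signs aside, the labelled atoms bear 0.16 e less charge at the transition state than at the reactant end of the path.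

In every 100 steps computed alike whose labelled atoms bear over 0.10 e less charge, signs aside, at the transition state, acetonitrile in the conductor-like model lowers the barrier in 31, raises it in 33 and leaves it about the same in 36: this step belongs to the 31 with the lower barrier; in SMD acetonitrile lowers this step's barrier.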